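The reactant `COC(=O)[C:2]1=[C:1](c2ccccn2)[O:9][C:3](=[O:5])[C:4]1=[O:7]` is built on a five-membered ring of C1, C2, C4, C3 and O9, with a methyl ester group on C2 and a pyridine ring on C1, bonded through the pyridine carbon next to its nitrogen. C3 and C4 are neighbouring carbonyl carbons: C3 bears O5 and is bonded to the ring oxygen O9, while C4 bears O7 and is bonded to C2. The ring double bond joins C1 to C2, and the ester group and the pyridine ring stand on its two ends. The reaction as drawn is `COC(=O)[C:2]1=[C:1](c2ccccn2)[O:9][C:3](=[O:5])[C:4]1=[O:7]>>COC(=O)[C:2]([C:1](c1ccccn1)=[O:9])=[C:4]=[O:7].[C-:3]#[O+:5]`. The step drawn here, read from left to right, is a loss of carbon monoxide from a furan-2,3-dione to an alpha-oxoketene. Two bonds of the ring break, O9-C3 and C3-C4, and C3 is an end of both. This carbon leaves the ring with O5 as the two-atom molecule `[C-:3]#[O+:5]`. C3-O5 rises to a triple bond, and the drawn form places a formal negative charge on C3 and a formal positive charge on O5. The other product, `COC(=O)[C:2](=[C:4]=[O:7])[C:1](=[O:9])c1ccccn1`, has no five-membered ring. O9-C1 rises to a double bond, and C1 is now a ketone carbon bearing O9, the pyridine ring and C2. C2-C1 drops to a single bond. C4-C2 rises to a double bond, and C4 now stands between C2 and O7 as the central carbon of the ketene unit. C2 bears the ester group, C1 and C4. No atom of the ester group or of the pyridine ring carries a label in the reaction as drawn. Gas phase, electronic energies, barriers from the reactant at its lowest located minimum; the geometries come from B3LYP-D3(BJ)/def2-SVP. 27.9 kcal/mol at M06-2X/def2-TZVP, 27.1 kcal/mol at ωB97M-V/def2-TZVP: this step's barrier moves by -0.8 kcal/mol between the two. That move has a median of -1.0 kcal/mol in its class (219 steps computed alike) and runs from -1.5 kcal/mol to -0.4 kcal/mol in eight of ten: this step lies inside that span. Add the class's median to a barrier at M06-2X/def2-TZVP: in eight of ten or more of these steps the sum lay within 0.6 kcal/mol of the barrier at ωB97M-V/def2-TZVP; on a next step of the class allow for as much. Tried on this step: 26.9 kcal/mol expected, 27.1 kcal/mol found at ωB97M-V/def2-TZVP: off by 0.2 kcal/mol, inside the allowance.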